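`COC[C:11]1=[CH:4][C@H:10]2[CH2:5][CH2:6][C@@H:9]1[C:1](C#N)=[C:7]2C#N>>COC[c:11]1[cH:4][cH:10][c:7](C#N)[c:1](C#N)[cH:9]1.[CH2:5]=[CH2:6]`

`CCO[C:11]1=[CH:4][C@H:10]2[CH2:5][CH2:6][C@@H:9]1[C:1](C#N)=[C:7]2C#N>>CCO[c:11]1[cH:4][cH:10][c:7](C#N)[c:1](C#N)[cH:9]1.[CH2:5]=[CH2:6]`

The two reactions shown share their class: either one, taken from left to right as drawn, is a retro-Diels-Alder loss of an alkene from a bicyclooctadiene to an arene.

The single change between the two structures stands on C11: the methoxymethyl member carries a methoxymethyl group there, the ethoxy member an ethoxy group. The left-hand side of each reaction is one bicyclic molecule. Its bridgeheads are C9 and C10, and three bridges link them: C11 and C4, joined by a double bond; C1 and C7, joined by a double bond and each bearing a cyano group; and the saturated pair C5 and C6. The right-hand side holds two molecules: ethene, made of C5 and C6, and a benzene ring bearing the two cyano groups and the changed group. The ring of this arene has six carbon atoms. In both members, two bonds break: C10-C5 and C9-C6. C6-C5 rises to a double bond. Within the ring, C10-C4, C10-C7, C11-C9 and C9-C1, drawn single on the left, gain double-bond character, while C4-C11 and C1-C7, drawn double on the left, become ring bonds of the arene. The changed group is bonded to C11 on both sides. C11 is an atom of C4-C11 and C11-C9, and it stands next to C9, one end of a breaking bond. In the ethoxy member the group's oxygen is bonded to C11; in the methoxymethyl member a methylene carbon is bonded to C11 and bears the oxygen. On the right-hand side, C4 and C9 are the ring neighbours of C11.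

What is compared throughout is the electronic reaction energy in the gas phase; lower means more negative or less positive, and a lower member is named only where the two differ by more than 1.0 kcal/mol; structures are not part of the comparison: reactants and products are those optimised at B3LYP-D3(BJ)/def2-SVP for both levels; right-hand side less left-hand side, taken between the separate, relaxed molecules of the two sides: that is either member's reaction energy.

Taken at B3LYP-D3(BJ)/def2-SVP, the reaction energy is 5.0 kcal/mol in the methoxymethyl member's case and 3.8 kcal/mol in the ethoxy member's; the difference comes to 1.2 kcal/mol, and the lower value belongs to the ethoxy member.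

The methoxymethyl member has a reaction energy of 7.6 kcal/mol at ωB97M-V/def2-TZVP, the ethoxy member one of 6.7 kcal/mol, 0.9 kcal/mol from each other: no lower member is named.

Subtracting the methoxymethyl member's reaction energy from the ethoxy member's gives the energy of a formal exchange: the ethoxy member's reaction forwards, the methoxymethyl member's backwards.

On going from B3LYP-D3(BJ)/def2-SVP to ωB97M-V/def2-TZVP the reaction energy of the methoxymethyl member shifts by +2.6 kcal/mol, the one of the ethoxy member by +2.9 kcal/mol; that takes the difference from -1.2 kcal/mol to -0.9 kcal/mol: a change of 0.3 kcal/mol.

Within the class (86 counted pairs from 83 reactions), the median sizes are 4.4 kcal/mol for the shift of a reaction energy and 0.3 kcal/mol for the change of a difference; in eight pairs out of ten the change stays at 0.8 kcal/mol or less; a lower member can be named at B3LYP-D3(BJ)/def2-SVP in 40 pairs: at ωB97M-V/def2-TZVP the same member is lower in 30, the other in none, and the call is too close in 10; that count includes this pair.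

Given a further pair from this class, the difference at B3LYP-D3(BJ)/def2-SVP serves as the estimate at ωB97M-V/def2-TZVP, to within 0.8 kcal/mol eight times out of ten; in 30 of the 40 ranked pairs the lower member stays the same; one reaction energy alone shifts by 4.4 kcal/mol in the median, at least double the 0.3 kcal/mol of a difference; the counts compare one setting with the other and give no verdict on either level.

Carried over unchanged, this pair's difference would be off by 0.3 kcal/mol, within the 0.8 kcal/mol allowed; at B3LYP-D3(BJ)/def2-SVP the lower reaction energy belongs to the ethoxy member; at ωB97M-V/def2-TZVP the call is too close.

How often such an estimate holds was counted on some computed cases of the class; for further cases it may hold less often.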